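I start with what the forecaster could see. It had the drawn structures, the list of bonds that change, and the question. It had no number from any calculation.

The reactant is `[NH2:5][C:9](=O)[CH2:7][CH:3]=[O:1]`. An amide group and an aldehyde group sit on either side of the methylene carbon C7. The products are `[CH2:7]=[CH:3][OH:1]` and `[NH:5]=[C:9]=O`. I read off the changes. O1-H5 forms. N5-H5 breaks. C9-C7 breaks. The reacting atoms H5, N5, C9, C7, C3 and O1 close a ring of six.

Now the forecast. The forecaster pictured one cyclic hydrogen shift with fragmentation. It reasoned that O1 should accept the hydrogen readily. It reasoned that the nitrogen fragment would leave as a stabilized cumulated system, so the barrier should lie below that of an all-carbon analogue. It thought that an amide hydrogen would be held more tightly than a carboxylic acid hydrogen, so the barrier should lie above that of the related decarboxylation. The forecaster expected C9-C7 to be well stretched at the transition state. It expected N5-H5 to be elongated, with H5 guessed roughly midway to O1. The forecaster judged that hydrogen transfers in such rings would stay near the midpoint, so its guess for the position was central.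

I turn to the calculation, geometry before energy. It finds that the path runs in one stage. The saddle point has a single imaginary frequency of 592i cm-1. The calculation places H5 and the two carbons at 1.08 Å for O1-H5 and 1.47 Å for N5-H5 and 2.06 Å for C9-C7 at the transition state. For reference, the starting minimum shows an N5-H5 distance of 1.02 Å at the reactant end of the path and a C9-C7 distance of 1.54 Å.

How far have the bonds changed? A convention comes in here: bond orders are Wiberg bond orders in the IAO basis and charges are IAO charges, at B3LYP-D3(BJ)/def2-SVP. By that count, O1-H5 has made 69% of its change in bond order at the transition state, and N5-H5 has made 70% of its change in bond order. For the carbon-carbon bond, C9-C7 has made 60% of its change in bond order. The calculation also finds that on average the three forming and breaking bonds stand at 66% of their change in bond order. On the two bonds to H5, along the path N5-H5 and O1-H5 change together.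

Now I need an energy, and its convention: the level is M06-2X/def2-TZVP//B3LYP-D3(BJ)/def2-SVP in the gas phase and the energies are given in electronic energy, unless something else is named; a barrier is counted from the minimum at the reactant end of the path. The calculation gives a barrier of 41.6 kcal/mol in electronic energy above the minimum at the reactant end of the path at M06-2X/def2-TZVP//B3LYP-D3(BJ)/def2-SVP in the gas phase. Across the path it gives a reaction energy of 20.7 kcal/mol in electronic energy between the minima at the two ends of the path at M06-2X/def2-TZVP//B3LYP-D3(BJ)/def2-SVP in the gas phase.

I go through the guesses one at a time. On the height of the climb, the blind forecast of 36.0 kcal/mol for the barrier in electronic energy above the minimum at the reactant end of the path at M06-2X/def2-TZVP//B3LYP-D3(BJ)/def2-SVP in the gas phase came out 5.6 kcal/mol too low. On the bond to hydrogen, the blind forecast of 1.32 Å for N5-H5 at the transition state came out 0.15 Å too short, which counts as a hit. On the carbon-carbon bond, the forecast of 2.15 Å for C9-C7 came out 0.09 Å too long, which counts as a hit. On where the saddle point sits, the blind forecast that the transition state would be central does not hold: the transition state is late.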